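Which bonds are made and which are gone when the two molecules of `[N-:7]=[N+:9]=[O:4].CC[C:5]#[C:1]C(C)=O>>CC[c:5]1[o:4][n:9][n:7][c:1]1C(C)=O` combine into one ring, and what stands at the atoms that react?

As drawn, from left to right, this step is a 1,3-dipolar cycloaddition of nitrous oxide to an alkyne.

The bonds to be made are O4-C5 and N7-C1: two bonds form, and both are new on the product side. Of the drawn links, none is gone outright: O4-N9, N9-N7 and C5-C1 all remain in the product, each as a ring bond.

The left side holds two molecules. Nitrous oxide is an open chain of three atoms, with N7 at one end, N9 in the middle and O4 at the other end. It is drawn with double bonds N9-N7 and O4-N9, a negative formal charge on N7 and a positive one on N9. The second molecule is an alkyne that is also a ketone, with its triple bond between C5 and C1. C5 carries an ethyl group, and C1 carries an acetyl group, bonded through its carbonyl carbon. O4 and N7 carry no substituent.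

The right side holds one molecule, an oxadiazole drawn without formal charges. Its ring has five atoms, in the order O4, N9, N7, C1, C5. The ethyl group stands on the ring carbon bonded to O4, and the acetyl group on the ring carbon bonded to N7.

The geometries come from B3LYP-D3(BJ)/def2-SVP and stay the same at both levels; all energies are electronic energies in the gas phase; by reaction energy is meant the difference between the separate, relaxed molecules of the two sides. At B3LYP/def2-SVP this step's reaction energy is -45.1 kcal/mol; at B3LYP-D3(BJ)/def2-SVP it is -50.7 kcal/mol; the shift is -5.6 kcal/mol. For this class (56 counted steps), the shift has a median of -5.3 kcal/mol, eight of ten from -6.6 kcal/mol to -4.1 kcal/mol; this step, one of those counted, lies inside that span. As to a further step of the class, the estimate of the reaction energy at B3LYP-D3(BJ)/def2-SVP is the value at B3LYP/def2-SVP less 5.3 kcal/mol, allowing 1.3 kcal/mol (how far the span above reaches from its median); what the margin covers is the shift's spread among the counted steps, not the error of either level. Applied to this step, the rule turns -45.1 kcal/mol into -50.4 kcal/mol (less 5.3 kcal/mol), where B3LYP-D3(BJ)/def2-SVP gives -50.7 kcal/mol; the difference, 0.3 kcal/mol, is inside the margin.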